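`C/[CH:5]=[N+:8](/C)[O-:2].CO[C:9](C)=[CH2:4]>>CO[C@@:9]1(C)[C@H:5](C)[N:8](C)[O:2][CH2:4]1`

`C/[CH:5]=[N+:8](/C)[O-:2].C[C:9](CO)=[CH2:4]>>C[C@H:5]1[N:8](C)[O:2][CH2:4][C@:9]1(C)CO`

Read from left to right, both reactions drawn here are of one class: each is a 1,3-dipolar cycloaddition of a nitrone to an alkene.

One group is all that separates the two drawings: the methoxy member carries a methoxy group on C9 of the alkene, where the hydroxymethyl member carries a hydroxymethyl group. C9 is a reacting atom and gains a bond, and the changed group stands directly on it: through its oxygen in the methoxy member, through its methylene carbon in the hydroxymethyl member. The other partner is the same in both: a nitrone, in which C5, bearing a methyl group and a hydrogen, is double-bonded to the positively charged N8, which bears a methyl group and the negatively charged O2. Each alkene also has a methyl group on C9, and its other end, C4, is a plain methylene. In both reactions two new bonds form, C5-C9 and O2-C4. No bond is drawn as breaking outright: C5-N8 drops to a single bond, and C9-C4 drops to a single bond. Each product is a neutral isoxazolidine, a saturated five-membered ring running O2, N8, C5, C9, C4, with methyl groups on N8 and C5, and a methyl group and the changed group on C9. C5 and C9 are drawn as stereocentres.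

No lower barrier is named where the two lie within 1.0 kcal/mol; the energies at both levels rest on the geometries optimised at B3LYP-D3(BJ)/def2-SVP; all barriers here are electronic energies in the gas phase; a barrier means, for both members, the height above the separated molecules.

At B3LYP/def2-SVP one finds a barrier of 28.7 kcal/mol for the methoxy member and of 23.9 kcal/mol for the hydroxymethyl member: the hydroxymethyl member has the lower barrier, by 4.8 kcal/mol.

The methoxy member comes to a barrier of 19.4 kcal/mol at B3LYP-D3(BJ)/def2-SVP, the hydroxymethyl member to one of 13.8 kcal/mol: the hydroxymethyl member has the lower barrier, by 5.6 kcal/mol.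

The methoxy member's barrier moves by -9.3 kcal/mol from B3LYP/def2-SVP to B3LYP-D3(BJ)/def2-SVP, the hydroxymethyl member's by -10.1 kcal/mol; the hydroxymethyl member's barrier less the methoxy member's makes a gap of -4.8 kcal/mol before the change and of -5.6 kcal/mol after, a move of 0.8 kcal/mol.

Taking the counted pairs of the class together, 348 pairs of 443 reactions, the sizes of the moves have these medians: 8.8 kcal/mol for a barrier, 0.5 kcal/mol for a gap; for eight of ten gaps the move is 0.9 kcal/mol or less; of the 245 pairs with a called gap at B3LYP/def2-SVP the order is the same at B3LYP-D3(BJ)/def2-SVP for 228, the other way round for none and too close to call for 17; the class's count takes in this pair too.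

As for a further pair of this class, the gap at B3LYP-D3(BJ)/def2-SVP is usually found within 0.9 kcal/mol of the gap at B3LYP/def2-SVP; a single barrier is another matter: its median move, 8.8 kcal/mol, is at least twice the gap's, 0.5 kcal/mol; these numbers are on the change of level alone, not on how true either level is.

For this pair the gap's move is 0.8 kcal/mol: within the 0.9 kcal/mol that covers eight cases of ten; and the order stands: the lower barrier is the hydroxymethyl member's at B3LYP/def2-SVP and at B3LYP-D3(BJ)/def2-SVP.

How often such an estimate holds was counted on some computed cases of the class; for further cases it may hold less often.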